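`CC(C)C/[C:7](=[N:6]\C)[CH:4]=[C:2](C)[CH3:8]`

Only the group on C7 changes between these two reactants: `C/[N:6]=[C:7](/[CH:4]=[C:2](C)[CH3:8])CC(C)C` carries an isobutyl group there, and `C/[N:6]=[C:7](/[CH:4]=[C:2](C)[CH3:8])COC(C)=O` carries an acetoxymethyl group. In each, the atom bonded to C7 is a methylene carbon; the next atom out is a carbon in the isobutyl group and an oxygen in the acetoxymethyl group. The step itself, drawn for the isobutyl member, is `CC(C)C/[C:7](=[N:6]\C)[CH:4]=[C:2](C)[CH3:8]>>CC(C)C/[C:7]([NH:6]C)=[CH:4]/[C:2](C)=[CH2:8]`. H8 leaves the methyl carbon C8 and arrives on N6: H8-N6 forms and H8-C8 breaks. Along the chain between these two atoms the drawn bonds shift as well: C8-C2 rises to a double bond, C2-C4 drops to a single bond, C4-C7 rises to a double bond and C7-N6 drops to a single bond. The changed group sits on neither atom that exchanges H8. Its carrier, C7, is bonded directly to N6, the atom that gains H8, and is separated from C8, the atom that loses it, by C4 and C2.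

Three questions are open. How high is the barrier with each group on C7? At the transition state, how long are H8-N6 and H8-C8 in each member, and what charge sits on the atoms that exchange H8? Where does each step end?

For the energies, unless something else is named, barriers are counted from the reactant at its lowest located minimum and given in electronic energy, in the gas phase, at ωB97M-V/def2-TZVP//B3LYP-D3(BJ)/def2-SVP. For the barrier itself, from the acetoxymethyl member to the isobutyl member the barrier in electronic energy above the reactant at its lowest located minimum at ωB97M-V/def2-TZVP//B3LYP-D3(BJ)/def2-SVP in the gas phase goes down by 1.2 kcal/mol, from 28.6 kcal/mol to 27.4 kcal/mol.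

For the transition states, by bond order is meant the Wiberg bond order in the IAO basis, by charge the IAO charge, at B3LYP-D3(BJ)/def2-SVP. N6 stands beside the changed group. The bond to look at next is H8-N6, then H8-C8 at the other end of the chain, and with them the charges on H8, C8 and N6. In the optimised structures, the two members are about the same in the H8-N6 distance, the H8-C8 distance, the charge on H8, the charge on C8 and the charge on N6, all at the transition state. How evenly do the two bonds change within each member? The computed structures give the answer for both: H8-C8 and H8-N6 are about equally far along at the transition state of the acetoxymethyl member, and H8-C8 and H8-N6 are about equally far along at the transition state of the isobutyl member. As for the place of the saddle point on the path, the transition state is central in both members.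

Each product has the former H8 on N6 and a methylene end at C8. For the energy of that end point, the reaction energy in electronic energy between the reactant and the product, each at its lowest located minimum at ωB97M-V/def2-TZVP//B3LYP-D3(BJ)/def2-SVP in the gas phase for the acetoxymethyl member, 2.2 kcal/mol, and that for the isobutyl member, 1.4 kcal/mol, are about the same. Comparing the barriers once more, the barrier in electronic energy above the reactant at its lowest located minimum at B3LYP-D3(BJ)/def2-SVP in the gas phase for the acetoxymethyl member, 23.8 kcal/mol, and that for the isobutyl member, 23.8 kcal/mol, are about the same.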